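The two partners are `C[CH:5]=[O:2]` and `C=[CH:7][O:4]O`. In the aldehyde, C5 bears a methyl group and a hydrogen and is doubly bonded to O2. In the vinyl hydroperoxide, C7 is one end of a carbon-carbon double bond whose other end is a methylene group, and it is singly bonded to O4, the inner oxygen of the peroxide unit; the outer oxygen carries the hydrogen. The product `C=[CH:7][O:2][C@@H:5](C)[O:4]O` has the aldehyde's carbon-oxygen unit set between C7 and O4. Two bonds form, C5-O4 and O2-C7. One bond breaks, C7-O4. C5-O2 drops to a single bond. At the transition state the reacting atoms O4, C5, O2 and C7 make up a ring of four atoms.

From the structures alone, the forecaster reasoned that a four-centre exchange of this kind would suit the available orbitals poorly, so that the barrier should lie above that of an ordinary addition to a carbonyl group. The forecaster pictured O4 with its lone pairs as the nucleophile that would attack C5. It reasoned that O2 would become a good nucleophile only once C5 had begun to pyramidalise and charge had shifted onto O2. The forecaster judged the handing over of the vinyl carbon C7 from O4 to O2 to be the demanding part of the change. It therefore expected C5-O4 to change before O2-C7, and it expected a path with one transition state but two stages. Since the reorganisation of the vinyl transfer would come behind the addition, the transition state was expected to be late.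

The path is now followed from the reactant end to the product end. For the energies, the level is B3LYP-D3(BJ)/def2-SVP in the gas phase and the energies are given in electronic energy, unless something else is named; a barrier is counted from the complex of the two partners. For the bonds, bond orders are Wiberg bond orders in the IAO basis. The place to look on the reactant side of the summit is the four-atom ring, with its two closing contacts and the old vinyl-oxygen bond: 26% into the stretch of the path in which the bonds change, the electronic energy at B3LYP-D3(BJ)/def2-SVP in the gas phase stands at 44.8 kcal/mol above the complex of the two partners; C5-O4 is 1.81 Å long (bond order 0.29), O2-C7 is 2.11 Å long (0.11), C7-O4 is 1.53 Å long (0.84). What comes next is the summit itself. The calculation finds a 62.2 kcal/mol barrier in electronic energy above the complex of the two partners at B3LYP-D3(BJ)/def2-SVP in the gas phase, and the single point on the same geometry gives a 62.0 kcal/mol barrier in electronic energy above the complex of the two partners at ωB97M-V/def2-TZVP//B3LYP-D3(BJ)/def2-SVP in the gas phase. As to the height, the blind forecast of 45.0 kcal/mol for the barrier in electronic energy above the complex of the two partners at B3LYP-D3(BJ)/def2-SVP in the gas phase was 17.2 kcal/mol too low. Where does the summit lie among the bond changes? The transition state comes at 50% of the stretch of the path in which the bonds change. The blind forecast that the transition state would be late does not hold: judged by how far the bond changes have come, the transition state is central. On the product side the same three distances are the ones to watch, above all the separation of C7 from O4: 74% into the stretch of the path in which the bonds change, the electronic energy at B3LYP-D3(BJ)/def2-SVP in the gas phase stands at 40.2 kcal/mol above the complex of the two partners; C5-O4 is 1.47 Å long (bond order 0.86), O2-C7 is 1.61 Å long (0.83), C7-O4 is 1.98 Å long (0.16). Two questions remain, the number of stages and the sequence of the two new bonds. On the course of the bond changes, the blind forecast that the path would run in two stages does not hold: along the path the bonds change in one stage. The sequence: the forecast that C5-O4 would change before O2-C7 along the path has the numbers leaning in its favour: they put C5-O4 ahead, though not by enough on every measure for a firm call.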